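A first glance takes in the drawn step, `CC(C)(C)C[C:5](=[O:9])[CH2:3][SiH3:4]>>CC(C)(C)C[C:5]([O:9][SiH3:4])=[CH2:3]`. As drawn, from left to right, this step is a 1,3-shift of a silyl group from carbon to oxygen. On the left stands a ketone: C5 is double-bonded to O9, single-bonded to C3, and carries a methylene that leads to a tert-butyl group. C3 is a methylene carbon that holds the silyl group through Si4. On the right the same silicon sits on O9, C3 is a terminal methylene, and the product is a silyl enol ether. Si4-C3 breaks and Si4-O9 forms. C3-C5 rises to a double bond, and C5-O9 drops to a single bond.

The forecaster pictured a ring of C3, C5, O9 and Si4 at the transition state. Silicon would stand between the departing carbon and the arriving oxygen, in a roughly trigonal-bipyramidal arrangement. The forecaster reasoned that silicon should tolerate such hypercoordination well, and that this tolerance would ease the climb. It argued that the ring would also force a sharp angle at silicon and bend the carbon-oxygen fragment, and that this distortion would keep the barrier from being a small one. The saturated alkyl group on C5 was thought to be too remote to alter the barrier. The forecaster expected the product to be favoured because a silicon-oxygen bond should be stronger than a silicon-carbon bond. It judged that this would push the transition state toward the reactant side. The forecaster argued against that push from the geometry of the ring, which should require silicon to move away from C3 for a long stretch before reaching O9. It therefore expected a strongly stretched Si4-C3 and an Si4-O9 distance close to that of the final bond. Both bonds would then be partly made and partly broken to comparable degrees, and the forecaster concluded that the transition state would be central.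

How high is the climb? For the energies that come next, barriers are counted from the minimum at the reactant end of the path; unless something else is named they are given in electronic energy, in the gas phase, at ωB97M-V/def2-TZVP//B3LYP-D3(BJ)/def2-SVP. The calculation gives a 26.5 kcal/mol barrier in electronic energy above the minimum at the reactant end of the path at ωB97M-V/def2-TZVP//B3LYP-D3(BJ)/def2-SVP in the gas phase. The blind forecast of 30.0 kcal/mol for the barrier in electronic energy above the minimum at the reactant end of the path at ωB97M-V/def2-TZVP//B3LYP-D3(BJ)/def2-SVP in the gas phase came out 3.5 kcal/mol too high. The step as a whole has a reaction energy in electronic energy between the minima at the two ends of the path at ωB97M-V/def2-TZVP//B3LYP-D3(BJ)/def2-SVP in the gas phase that comes to -8.4 kcal/mol.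

What does the saddle point look like? It carries a single imaginary frequency of 497i cm-1, and along the path the bonds change in one stage. The bond that must break starts out with Si4-C3 measuring 1.90 Å at the reactant end of the path. The optimised saddle point has Si4-C3 measuring 2.25 Å at the transition state. The forecast of 2.25 Å for Si4-C3 came out exactly right, which counts as a hit. On the oxygen side the same structure has Si4-O9 measuring 1.92 Å. The forecast of 1.92 Å for Si4-O9 came out exactly right, which counts as a hit. The path closes with Si4-O9 measuring 1.68 Å at the product end of the path.

Where do the electrons stand at this point? For bonding and charge, charges are IAO charges and bond orders are Wiberg bond orders in the IAO basis, at B3LYP-D3(BJ)/def2-SVP. The computed saddle point has Si4-O9 with a bond order of 0.46 at the transition state and Si4-C3 with a bond order of 0.42. Within the carbon-oxygen fragment it has C3-C5 with a bond order of 1.37 and C5-O9 with a bond order of 1.37. On silicon the charge runs from Si4 with a charge of 0.63 e at the reactant end of the path to Si4 with a charge of 0.75 e at the transition state. On oxygen it runs from O9 with a charge of -0.41 e at the reactant end of the path to O9 with a charge of -0.50 e at the transition state. On the carbon it runs from C3 with a charge of -0.57 e at the reactant end of the path to C3 with a charge of -0.52 e at the transition state.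

The motion across the saddle point comes next: Si4-O9 makes up 32% of the stretching of the two forming and breaking bonds in the imaginary mode, and Si4-C3 makes up 68% of the stretching of the two forming and breaking bonds in the imaginary mode. How far have the bonds come? Si4-O9 stands at 56% of its change in bond order at the transition state, and Si4-C3 stands at 54% of its change in bond order. On average the two forming and breaking bonds stand at 55% of their change in bond order. The structure has a synchronicity of 0.98 at the transition state. The blind forecast that the transition state would be central holds: this is a central transition state.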